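The first thought on seeing `COC(=O)C[N:7](C)C.C[CH:8](C)[F:6]>>COC(=O)C[N+:7](C)(C)[CH:8](C)C.[F-:6]` went to the fluorine on the secondary carbon. As drawn, from left to right, this step is a Menshutkin reaction (an amine with an alkyl halide). Partner A is `COC(=O)C[N:7](C)C`, which bears N7, and partner B is `C[CH:8](C)[F:6]`, which bears F6 and C8. As drawn, N7 carries two methyl groups and a methylene that leads on to the ester group, while C8 carries two methyl groups and F6. The bond N7-C8 forms and the bond C8-F6 breaks, which leaves a positive charge on N7 and sets fluoride free. N7 goes from three carbon neighbours to four, and C8 trades F6 for N7.

The forecaster reasoned that the strong, short carbon-fluorine bond would make fluoride a poor leaving group. It thought that the two methyl groups on C8 would get in the way of an amine carrying groups of its own. The ester group one carbon away from N7 was thought to pull electron density from the nitrogen and make the amine somewhat less nucleophilic. The forecaster concluded that all of these would push the barrier upward. It reasoned that a polar medium should help with the developing charges but that the barrier would stay raised.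

The forecaster then pictured the saddle point. It reasoned that fluoride would leave reluctantly and that C8-F6 would have to stretch beyond its normal length. The forecaster thought that fluoride would need considerable charge build-up before it left. The forecaster expected N7-C8 to be advanced but unfinished at that point. It reasoned that a poor leaving group would demand a nucleophile already engaged before the fluorine went. The forecaster judged that the ion pair would lie uphill of the neutral complex. It concluded that the transition state would look like the products and would be late.

Now the optimised structures. The saddle point has a single imaginary frequency of 416i cm-1. What length does the bond to fluorine reach? The structures have C8-F6 measuring 1.44 Å at the reactant end of the path and C8-F6 measuring 2.10 Å at the transition state. The forecast of 1.95 Å for C8-F6 is 0.15 Å shorter than the calculated value and counts as a hit. On the nitrogen side, the structures have N7-C8 measuring 1.57 Å at the product end of the path and N7-C8 measuring 2.23 Å at the transition state. The forecast of 2.05 Å for N7-C8 is 0.18 Å shorter than the calculated value. As for the motion across the saddle point, of the stretching of the two forming and breaking bonds in the imaginary mode, N7-C8 makes up 45%.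

The state of the bonds comes next. Bond orders are Wiberg bond orders in the IAO basis, at B3LYP-D3(BJ)/ma-def2-SVP (with p functions on hydrogen). The saddle point carries N7-C8 with a bond order of 0.34 at the transition state and C8-F6 with a bond order of 0.25. N7-C8 has made 39% of its change in bond order, and C8-F6 has made 71% of its change in bond order. The two forming and breaking bonds have made 55% of their change in bond order on average. The same structure has a synchronicity of 0.71 at the transition state. The blind forecast that the transition state would be late does not hold: the saddle point is central.

Turning to the separate partners, the orbitals to look at are the HOMO of partner A at -5.9 eV at B3LYP-D3(BJ)/ma-def2-SVP (with p functions on hydrogen) and the LUMO of partner B at 0.4 eV at B3LYP-D3(BJ)/ma-def2-SVP (with p functions on hydrogen). The gap from the HOMO of partner B to the LUMO of partner A at B3LYP-D3(BJ)/ma-def2-SVP (with p functions on hydrogen), 8.8 eV, is larger than the gap from the HOMO of partner A to the LUMO of partner B at B3LYP-D3(BJ)/ma-def2-SVP (with p functions on hydrogen), 6.3 eV.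

What does it take to bend the partners into the shape of the saddle point? What follows is free energy (low modes after Grimme, 1 M) at ωB97M-V/def2-TZVP on geometries from B3LYP-D3(BJ)/ma-def2-SVP (with p functions on hydrogen) in a conductor-like polarizable continuum model of acetonitrile wherever nothing else is named, with each barrier counted from the complex of the two partners; the geometries were optimised in that medium too. The electronic distortion energy of partner B at B3LYP-D3(BJ)/ma-def2-SVP (with p functions on hydrogen) in a conductor-like polarizable continuum model of acetonitrile, 40.0 kcal/mol, is larger than that of partner A, 1.2 kcal/mol. Set against this stands an electronic interaction energy of -17.1 kcal/mol between the two distorted partners at the transition state at B3LYP-D3(BJ)/ma-def2-SVP (with p functions on hydrogen) in a conductor-like polarizable continuum model of acetonitrile. For the medium, going from the gas phase to a conductor-like polarizable continuum model of acetonitrile at B3LYP-D3(BJ)/ma-def2-SVP (with p functions on hydrogen), both on the geometries optimised in a conductor-like polarizable continuum model of acetonitrile, in electronic energy, lowers the barrier, counted from the separated molecules, by 14.0 kcal/mol. Between the two ends of the path stands a reaction energy in free energy (low modes after Grimme, 1 M) between the minima at the two ends of the path at ωB97M-V/def2-TZVP//B3LYP-D3(BJ)/ma-def2-SVP (with p functions on hydrogen) in a conductor-like polarizable continuum model of acetonitrile that comes to 11.5 kcal/mol.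

The last question is the height of the climb. With the saddle point and the minima on both sides kept as optimised at B3LYP-D3(BJ)/ma-def2-SVP (with p functions on hydrogen), the barrier in free energy (low modes after Grimme, 1 M) above the complex of the two partners in a conductor-like polarizable continuum model of acetonitrile comes to 28.1 kcal/mol at B3LYP-D3(BJ)/ma-def2-SVP (with p functions on hydrogen), 31.2 kcal/mol at B3LYP-D3(BJ)/def2-TZVP, 38.2 kcal/mol at M06-2X/def2-TZVP, 36.8 kcal/mol at ωB97X-D/def2-TZVP and 36.1 kcal/mol at ωB97M-V/def2-TZVP. The blind forecast of 32.0 kcal/mol for the barrier in free energy (low modes after Grimme, 1 M) above the complex of the two partners at ωB97M-V/def2-TZVP//B3LYP-D3(BJ)/ma-def2-SVP (with p functions on hydrogen) in a conductor-like polarizable continuum model of acetonitrile lies 4.1 kcal/mol under the calculated value.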